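`[N-:1]=[N+:3]=[O:2].CC(=O)O[CH:7]=[C:6](C)C>>CC(=O)O[C@@H:7]1[N:1]=[N:3][O:2][C:6]1(C)C`

`[N-:1]=[N+:3]=[O:2].C[C:6](C)=[CH:7]C=O>>C[C:6]1(C)[O:2][N:3]=[N:1][C@H:7]1C=O`

The two reactions shown share their class: either one, taken from left to right as drawn, is a 1,3-dipolar cycloaddition of nitrous oxide to an alkene.

The single change between the two structures lies on C7: the acetoxy member carries an acetoxy group there, bound through its ester oxygen, and the formyl member a formyl group, bound through its carbonyl carbon. On the left-hand side of each reaction stand two molecules. One is nitrous oxide, the open chain N1, N3, O2 with N3 in the middle, a formal negative charge on N1 and a formal positive charge on N3. The other is the alkene with its double bond C6-C7; C6 bears two methyl groups, and C7 bears a hydrogen and the varied group. On the right-hand side stands one molecule, a five-membered ring of C7, N1, N3, O2 and C6. Two bonds stand there that the left-hand side does not have: O2-C6 and N1-C7. C6-C7 drops to a single bond, O2-N3 drops to a single bond, and the formal charges on N1 and N3 are gone. The varied group sits directly on C7, an atom whose bonds change, on both sides: on the left-hand side on a carbon of the double bond, on the right-hand side on the ring carbon bonded to N1. C6 stands next to it, one bond away.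

The level B3LYP-D3(BJ)/def2-SVP and electronic energy are common to the four reaction energies; one definition serves both members: right-hand side less left-hand side, taken between the separate, relaxed molecules of the two sides; reactants and products keep their gas-phase structures, and the solvent model is applied to these in a single-point calculation; lower means further towards the negative; at 1.0 kcal/mol or less apart, two reaction energies are too close to call. In the gas phase the acetoxy member shows a reaction energy of -8.0 kcal/mol, the formyl member one of -1.7 kcal/mol; the two differ by 6.3 kcal/mol, with the acetoxy member the lower. The acetoxy member has a reaction energy of -9.0 kcal/mol in a conductor-like polarizable continuum model of toluene, the formyl member one of -2.5 kcal/mol; the acetoxy member's reaction energy is the lower of the two, by 6.5 kcal/mol. Subtracting the acetoxy member's reaction energy from the formyl member's gives the energy of a formal exchange: the formyl member's reaction forwards, the acetoxy member's backwards. On going from the gas phase to the conductor-like model of toluene the reaction energy of the acetoxy member shifts by -1.0 kcal/mol, the one of the formyl member by -0.8 kcal/mol; the difference between the two changes by 0.2 kcal/mol, from +6.3 kcal/mol to +6.5 kcal/mol. From 119 reactions of this class 104 pairs were formed and counted: 0.3 kcal/mol is the median size of a difference's change, 0.9 kcal/mol that of a reaction energy's shift; in eight pairs out of ten the change is 0.6 kcal/mol or less; of 76 pairs with a lower member in the gas phase, that member is still the lower in the conductor-like model of toluene in 68, the other one in none, and the call is too close in 8; this pair was itself counted. In the case of one more pair from this class, take the difference as it stands in the gas phase and use that value in the conductor-like model of toluene: eight pairs out of ten stay within 0.6 kcal/mol; the lower member stays the lower in 68 of 76 pairs that can be ranked; one reaction energy alone shifts by 0.9 kcal/mol in the median, at least double the 0.3 kcal/mol of a difference; whether the continuum model is right in itself, these counts do not say. The rule, applied to this pair, misses by 0.2 kcal/mol, within the 0.6 kcal/mol allowed; in the gas phase as in the conductor-like model of toluene, the lower reaction energy belongs to the acetoxy member.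

How often such an estimate holds was counted on some computed cases of the class; for further cases it may hold less often.

On the same geometries the more reliable ωB97M-V/def2-TZVP gives gas-phase reaction energies of -14.2 kcal/mol for the acetoxy member and -8.9 kcal/mol for the formyl member.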